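`CC(C)C[S@:9]([CH2:7][CH:2]=[CH2:6])=[O:5]`

Notes to self, one sulfoxide step. Start with what sits on sulfur. S9 carries three groups as drawn: O5 on a double bond, an isobutyl chain through its methylene carbon, and an allyl group through C7. C7 is a methylene joined to C2, and C2 is the alkene carbon double-bonded to the terminal methylene C6. Counting along the chain from O5 through S9, C7 and C2 brings me to C6, five atoms in all. S9 is a stereocentre as drawn, with its configuration marked. The whole step: `CC(C)C[S@:9]([CH2:7][CH:2]=[CH2:6])=[O:5]>>CC(C)C[S:9][O:5][CH2:6][CH:2]=[CH2:7]`.

The step drawn here, read from left to right, is a [2,3]-sigmatropic rearrangement of an allylic sulfoxide or selenoxide (the Mislow-Evans type).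

Now the right-hand side against the left. C6-O5 forms and C7-S9 breaks. C2-C7 rises to a double bond. C6-C2 drops to a single bond, and S9-O5 drops to a single bond. On the right, O5 bridges S9 and C6, S9 holds the isobutyl chain and O5 with no stereo mark on it, and C7 is the terminal methylene of the alkene. C2 stands in the middle of the three-carbon unit on both sides, and the isobutyl chain stays on S9 on both sides. Both sides hold the same atoms, so the two are isomers. The reacting atoms C6, C2, C7, S9 and O5 form a ring of five atoms at the transition state.

Conventions for the numbers. What follows is electronic energy at B3LYP-D3(BJ)/def2-SVP in the gas phase wherever nothing else is named, with each barrier counted from the minimum at the reactant end of the path. The bond orders are of Wiberg's kind, in the IAO basis.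

Where does the transition state lie? The transition state lies at 49% of the stretch of the path in which the bonds change. The bonds to watch at the saddle point are C6-O5 and C7-S9: 49% into the stretch of the path in which the bonds change, the electronic energy at B3LYP-D3(BJ)/def2-SVP in the gas phase stands at 13.0 kcal/mol above the minimum at the reactant end of the path; C6-O5 is 2.07 Å long (bond order 0.36), C7-S9 is 2.46 Å long (0.36).

How high is the climb from the reactant end? The calculation gives a barrier in electronic energy above the minimum at the reactant end of the path at B3LYP-D3(BJ)/def2-SVP in the gas phase that comes to 13.0 kcal/mol. Right beside it stands a barrier in electronic energy above the minimum at the reactant end of the path at ωB97M-V/def2-TZVP//B3LYP-D3(BJ)/def2-SVP in the gas phase that comes to 25.4 kcal/mol.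

How far have the bond changes come at the transition state? Judged by how far the bond changes have come at the transition state, 46% on average (under 40% early, over 60% late), the transition state is central; the per cent of the stretch says where it lies on the way, which is another measure.

The path has a single stage.

Look then at C6-O5 and C7-S9 once more: 97% into the stretch of the path in which the bonds change, the electronic energy at B3LYP-D3(BJ)/def2-SVP in the gas phase stands at 1.4 kcal/mol below the minimum at the reactant end of the path; C6-O5 is 1.47 Å long (bond order 0.89), C7-S9 is 2.87 Å long (0.05). At 97% of that stretch the path is not yet at its end: the energy there lies 8.4 kcal/mol above the minimum at the product end of the path. The step comes with a reaction energy in electronic energy between the minima at the two ends of the path at B3LYP-D3(BJ)/def2-SVP in the gas phase that comes to -9.8 kcal/mol. A basis as small as def2-SVP describes oxidised sulfur poorly. On the same geometries the more reliable ωB97M-V/def2-TZVP gives this step a reaction energy of +0.4 kcal/mol. In solution an allylic sulfoxide is as a rule more stable than its sulfenate, so that rearrangement usually runs slightly uphill.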